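`FC(F)[C:6]#[N+:5][S-:9].CO[C:1]1=[CH:8]CCCC1=O`

One position changes in this series: the group on C6. Four groups go there: difluoromethyl in `FC(F)[C:6]#[N+:5][S-:9]`, trifluoromethyl in `FC(F)(F)[C:6]#[N+:5][S-:9]`, hydrogen in `[CH:6]#[N+:5][S-:9]` and methyl in `C[C:6]#[N+:5][S-:9]`. Each of these three-atom chains, C6 joined to N5 joined to S9, meets the same partner, `CO[C:1]1=[CH:8]CCCC1=O`, a six-membered ring ketone. That ring carries a methoxy group on C1, and C1 sits next to the ketone carbon and is double-bonded to C8. Written out for the difluoromethyl member, the reaction is `FC(F)[C:6]#[N+:5][S-:9].CO[C:1]1=[CH:8]CCCC1=O>>CO[C@@:1]12C(=O)CCC[C@@H:8]1[C:6](C(F)F)=[N:5][S:9]2`.

Two bonds form in every member: C6-C8 and S9-C1. C8-C1 drops to a single bond. C6-N5 is drawn as a triple bond in the reactant and as a double bond in the product. In the drawn product, a five-membered ring of one sulfur, one nitrogen and three carbons shares an edge with the six-membered ring, and the methoxy group stays on C1.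

The group that changes sits directly on C6, one of the carbons that takes up a new bond. S9, the other end of the chain, lies two bonds away from C6. As drawn, the members split into two pairs. In the difluoromethyl and trifluoromethyl members, C6 bears a carbon that carries fluorine. In the methyl and hydrogen members, fluorine is absent. The ring partner is identical throughout.

For someone choosing which of these to make, the practical questions are plain. How high is the barrier for each group? Which other quantity changes from member to member along with it?

Unless something else is named, an energy here is an electronic energy at ωB97M-V/def2-TZVP on geometries from B3LYP-D3(BJ)/def2-SVP in the gas phase, and a barrier is counted from the separated molecules. Across the four groups, the climb comes out in rising order of the barrier in electronic energy above the separated molecules at ωB97M-V/def2-TZVP//B3LYP-D3(BJ)/def2-SVP in the gas phase: the trifluoromethyl member, 1.7 kcal/mol, and the difluoromethyl member, 1.8 kcal/mol, about the same; the methyl member, 6.6 kcal/mol; the hydrogen member, 7.9 kcal/mol.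

Now the reaction energies. The calculation lines up the four reactions in rising order of the reaction energy in electronic energy between the separate, relaxed molecules of the two sides at ωB97M-V/def2-TZVP//B3LYP-D3(BJ)/def2-SVP in the gas phase: the trifluoromethyl member, -57.7 kcal/mol; the difluoromethyl member, -55.3 kcal/mol; the hydrogen member, -48.2 kcal/mol; the methyl member, -45.9 kcal/mol. Does the reaction energy go along with the barrier here? Among the four members, in four of the five pairs that differ in both, the lower barrier in electronic energy above the separated molecules at ωB97M-V/def2-TZVP//B3LYP-D3(BJ)/def2-SVP in the gas phase goes with the lower reaction energy between the separate, relaxed molecules of the two sides, in the other one with the higher.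

Now the distance across the new bond C6-C8. The optimised structures place the four in rising order of the length of C6-C8 at the transition state: the hydrogen member, 2.22 Å, and the methyl member, 2.23 Å, about the same; the difluoromethyl member, 2.34 Å, and the trifluoromethyl member, 2.36 Å, about the same. Does this distance go along with the barrier? Among the four members, in every pair that differs in both, the lower barrier in electronic energy above the separated molecules at ωB97M-V/def2-TZVP//B3LYP-D3(BJ)/def2-SVP in the gas phase goes with the longer C6-C8 distance at the transition state; in one further pair the barrier differs though that distance does not.

The other new bond is S9-C1. The same structures place the four in rising order of the length of S9-C1 at the transition state: the methyl member, 3.04 Å; the hydrogen member, 3.13 Å; the difluoromethyl member, 3.25 Å, and the trifluoromethyl member, 3.27 Å, about the same. And does this distance go along with the barrier? Among the four members, in four of the five pairs that differ in both, the lower barrier in electronic energy above the separated molecules at ωB97M-V/def2-TZVP//B3LYP-D3(BJ)/def2-SVP in the gas phase goes with the longer S9-C1 distance at the transition state, in the other one with the shorter.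

The bond orders are of Wiberg's kind, in the IAO basis, at B3LYP-D3(BJ)/def2-SVP. With these orders in hand, how far has C6-C8 come in each member? Computed, the members stand in rising order of the share of its change in bond order that C6-C8 has made at the transition state: the difluoromethyl member, 19%, and the trifluoromethyl member, 19%, about the same; the hydrogen member, 28%, and the methyl member, 28%, about the same. And S9-C1? For the two members with fluorine, S9-C1 has made 8% of its change in bond order at the transition state of the difluoromethyl member and S9-C1 has made 8% of its change in bond order at the transition state of the trifluoromethyl member. For the other two, S9-C1 has made 12% of its change in bond order at the transition state of the hydrogen member and S9-C1 has made 13% of its change in bond order at the transition state of the methyl member. Side by side within one structure, C6-C8 is further along than S9-C1 at the transition state of the hydrogen member. And where on the path does the saddle point lie? The transition state is early in all four members.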